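The forecaster's first thought on seeing `C[CH:6]=[N+:4]=[N-:7].C[C:9]#[C:2]C1CCCC1>>C[C@H:6]1[N:4]=[N:7][C:9](C)=[C:2]1C1CCCC1` was a question: which end of the diazo unit does the attacking?

As drawn, from left to right, this step is a 1,3-dipolar cycloaddition of a diazo compound to an alkyne. Partner A is `C[CH:6]=[N+:4]=[N-:7]`, which bears N4, C6 and N7, and partner B is `C[C:9]#[C:2]C1CCCC1`, which bears C2 and C9.

Some things can be read off the drawing before anything is estimated. C6 carries a methyl group and a hydrogen, and N4 stands between C6 and N7. C9 carries a methyl group, and C2 carries a cyclopentyl ring. Two bonds form, C6-C2 and N7-C9, and the product holds a five-membered ring.

What could be inferred from that alone? The forecaster reasoned that C6 was the nucleophilic end of the dipole. It assumed that the methyl group on C6 added a little to that nucleophilicity. It concluded that the C6-C2 distance should be shorter than the N7-C9 distance at the saddle point. Both new bonds were expected to be still long there.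

How high should the barrier be? The forecaster judged that the two alkyl groups on the triple bond would make it less electrophilic and would raise the barrier. Counting from the weakly bound complex was expected to add a small further amount.

And where on the path should the saddle point stand? The forecaster argued that the step would be strongly exothermic. It concluded that long forming bonds and a barely perturbed triple bond would make the transition state early.

Now each of these needs a number, and the first thing to establish is the kind of path. The path runs in one stage.

Any height needs its terms fixed beforehand: unless the sentence names something else, read every energy as electronic energy with zero-point energy at B3LYP-D3(BJ)/def2-TZVP on geometries from B3LYP-D3(BJ)/def2-SVP in the gas phase and every barrier as measured from the complex of the two partners.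

What does the whole step release? The calculation has a reaction energy of -40.7 kcal/mol between the minima at the two ends of the path, in electronic energy with zero-point energy at B3LYP-D3(BJ)/def2-TZVP//B3LYP-D3(BJ)/def2-SVP in the gas phase.

How high is the climb? One figure starts from other ground, a 13.7 kcal/mol barrier above the separated molecules, in electronic energy at B3LYP-D3(BJ)/def2-SVP in the gas phase. Next comes a 20.6 kcal/mol barrier above the complex of the two partners, in electronic energy with zero-point energy at B3LYP-D3(BJ)/def2-TZVP//B3LYP-D3(BJ)/def2-SVP in the gas phase. The blind forecast of 19.0 kcal/mol for the barrier in electronic energy with zero-point energy above the complex of the two partners at B3LYP-D3(BJ)/def2-TZVP//B3LYP-D3(BJ)/def2-SVP in the gas phase lies 1.6 kcal/mol under the calculated value and counts as a hit.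

What does it cost to bring each partner into its shape at the saddle point? The electronic distortion energy of partner A at B3LYP-D3(BJ)/def2-SVP in the gas phase, 16.6 kcal/mol, is larger than that of partner B, 11.4 kcal/mol. Against that stands an electronic interaction energy of -14.2 kcal/mol between the two distorted partners at the transition state at B3LYP-D3(BJ)/def2-SVP in the gas phase.

Which orbitals face each other across the smaller gap? Partner A brings the HOMO of partner A at -5.7 eV at B3LYP-D3(BJ)/def2-SVP and the LUMO of partner A at -1.2 eV at B3LYP-D3(BJ)/def2-SVP. Partner B brings the HOMO of partner B at -6.7 eV at B3LYP-D3(BJ)/def2-SVP and the LUMO of partner B at 1.2 eV at B3LYP-D3(BJ)/def2-SVP. The gap from the HOMO of partner B to the LUMO of partner A at B3LYP-D3(BJ)/def2-SVP, 5.5 eV, is smaller than the gap from the HOMO of partner A to the LUMO of partner B at B3LYP-D3(BJ)/def2-SVP, 6.9 eV.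

The geometry of the saddle point is the next thing to examine. Where does the carbon-carbon contact stand? The optimised structure has C6-C2 at 2.29 Å at the transition state. The forecast of 2.25 Å for C6-C2 is 0.04 Å shorter than the calculated value and counts as a hit.

And the nitrogen-carbon contact? Here the structure shows N7-C9 at 2.33 Å. The forecast of 2.45 Å for N7-C9 is 0.12 Å longer than the calculated value and counts as a hit.

A distance means little without its end point, and the finished ring supplies one, with C6-C2 at 1.50 Å at the product end of the path and N7-C9 at 1.44 Å.

How far have the electrons moved by then? Lengths alone leave that open, and one definition has to come first: by bond order is meant the Wiberg bond order in the IAO basis, by charge the IAO charge, at B3LYP-D3(BJ)/def2-SVP.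

The forming bonds carry a C6-C2 bond order of 0.29 at the transition state and an N7-C9 bond order of 0.24. Within the framework of the partners the same point has a C6-N4 bond order of 1.31, a C2-C9 bond order of 2.50 and an N4-N7 bond order of 2.27.

Has charge crossed between the partners? Partner A has given up 0.08 e of charge at the transition state, and partner B has taken up 0.08 e of charge at the transition state.

One question remains, and it needs a scale running from one end of the path to the other. On that scale, C6-C2 stands at 29% of its change in bond order at the transition state, and N7-C9 stands at 22% of its change in bond order. On average the two forming bonds stand at 25% of their change in bond order. The blind forecast that the transition state would be early holds: this is an early transition state. For steps of this kind the more reliable ωB97M-V/def2-TZVP puts the reaction energy about 8 kcal/mol lower than B3LYP-D3(BJ)/def2-TZVP does, which would make it about -49 kcal/mol with zero-point energy for this step.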